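`C[C:8](Cl)=[C:5]=O.COC(=O)OC[CH:4]=[O:6]>>COC(=O)OC[C@@H:4]1[C@:8](C)(Cl)[C:5](=O)[O:6]1`

`CC[C:8](C)=[C:5]=O.COC(=O)OC[CH:4]=[O:6]>>CC[C@:8]1(C)[C:5](=O)[O:6][C@@H:4]1COC(=O)OC`

The two reactions drawn here belong to one class: read from left to right, each is a [2+2] cycloaddition of a ketene with a carbonyl compound to a beta-lactone.

The single change between the two structures is the group on C8 of the ketene: the chloro member carries a chlorine atom there, and the ethyl member carries an ethyl group. In both ketenes C8 also bears a methyl group and is double-bonded to C5, which in turn is double-bonded to the ketene oxygen. The partner is the same molecule in both reactions: an aldehyde whose carbonyl carbon C4 is double-bonded to O6 and carries a methylene group, and that methylene group is joined through its oxygen to a methyl carbonate. Two bonds form in each reaction, C8-C4 and C5-O6. C8-C5 drops to a single bond, and C4-O6 drops to a single bond. The varied group stands directly on C8, a reacting atom that gains a bond. Each product is a beta-lactone with a four-membered ring. The ring runs through C4, C8, C5 and O6, with C5 as its carbonyl carbon. In it, C8 holds the methyl group and the varied group, and C4 holds the side chain with the methyl carbonate.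

The level and the medium stay the same throughout: B3LYP-D3(BJ)/def2-SVP, in the gas phase; at 1.0 kcal/mol or less a gap counts as too close to call; each structure is optimised at B3LYP-D3(BJ)/def2-SVP, and the harmonic frequencies are computed on it at the same level; for either member a barrier is the height above the separated molecules; a free energy here means 298.15 K and an ideal gas at 1 atm for every molecule; the free energy, unlike the electronic energy, counts that two separate molecules give up free motion to reach one saddle point. In electronic energy the barrier is 18.4 kcal/mol for the chloro member and 19.2 kcal/mol for the ethyl member: 0.8 kcal/mol apart, and so too close to call. The barriers in free energy are 31.5 kcal/mol for the chloro member and 34.5 kcal/mol for the ethyl member; the gap is 3.0 kcal/mol, and the lower barrier is the chloro member's. The barriers move by +13.1 kcal/mol for the chloro member and by +15.3 kcal/mol for the ethyl member between electronic energy and free energy; the ethyl member's barrier less the chloro member's makes a gap of +0.8 kcal/mol before the change and of +3.0 kcal/mol after, a move of 2.2 kcal/mol. Over 461 counted pairs, made of 357 reactions of this class, 14.1 kcal/mol is the median size of a barrier's move and 0.3 kcal/mol that of a gap's; eight of ten gaps move by 0.8 kcal/mol or less; of the 338 pairs whose gap is called in electronic energy, the order is kept in free energy by 325, turned round by none and too close to call for 13; the count holds this pair too. With a further pair of the class in view, what the gap is in electronic energy serves as the estimate in free energy, and 0.8 kcal/mol is what eight of ten keep within; a barrier by itself moves by 14.1 kcal/mol in the median, at least twice as far as a gap (0.3 kcal/mol); what is counted is how the change of the kind of energy carries through a pair, not the error of the harmonic treatment. The gap of this pair moves by 2.2 kcal/mol, which lies beyond the 0.8 kcal/mol of eight in ten; in electronic energy the two are too close to call; in free energy the chloro member has the lower barrier.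

How often such an estimate holds was counted on some computed cases of the class; for further cases it may hold less often.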